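`[CH:9]#[N+:3][S-:1].C[C:7](C)=[CH:8]c1cccc(F)c1>>C[C:7]1(C)[CH:9]=[N:3][S:1][C@@H:8]1c1cccc(F)c1`

`[CH:9]#[N+:3][S-:1].C[C:7](C)=[CH:8]C=O>>C[C:7]1(C)[CH:9]=[N:3][S:1][C@@H:8]1C=O`

Each of the two reactions drawn here, read from left to right, is a 1,3-dipolar cycloaddition of a nitrile sulfide to an alkene.

The single change between the two structures stands on C8, which bears a 3-fluorophenyl group in the 3-fluorophenyl member and a formyl group in the formyl member. Both members share the nitrile sulfide, an open chain of three heavy atoms: C9, which carries one hydrogen, is triply bonded to N3, and N3 is bonded to S1; the drawing puts a positive formal charge on N3 and a negative one on S1. Each alkene has its double bond between C7 and C8, with two methyl groups on C7 and, on C8, one hydrogen and the varied group. In both members two bonds form, C9-C7 and S1-C8, and no bond breaks. C7-C8 drops to a single bond, and C9-N3 is drawn as a double bond in the product. The varied group sits directly on C8, an atom that gains a bond to S1; in the 3-fluorophenyl group the fluorine stands meta to the ring carbon attached to C8. Each product is a five-membered ring of three carbons, one nitrogen and one sulfur. Its ring atoms run C7, C9, N3, S1, C8, with C7 holding both methyl groups and C8 the varied group.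

Electronic energy and the gas phase apply to every barrier here; each structure is the one optimised at B3LYP-D3(BJ)/def2-SVP, whatever the level of its energy; a gap is called only where it is larger than 1.0 kcal/mol; both members' barriers are counted from the separated molecules.

At B3LYP-D3(BJ)/def2-SVP, the 3-fluorophenyl member has a barrier of 6.3 kcal/mol and the formyl member one of 4.2 kcal/mol; the gap is 2.1 kcal/mol, and the lower barrier is the formyl member's.

At B3LYP-D3(BJ)/def2-TZVP the calculation gives 8.6 kcal/mol for the 3-fluorophenyl member and 6.3 kcal/mol for the formyl member; the formyl member's is the lower by 2.3 kcal/mol.

With the change of level the 3-fluorophenyl member's barrier moves by +2.3 kcal/mol and the formyl member's by +2.1 kcal/mol: the gap (the formyl member's barrier less the 3-fluorophenyl member's) goes from -2.1 kcal/mol to -2.3 kcal/mol and so moves by 0.2 kcal/mol.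

Across 523 counted pairs of 366 reactions in this class, the sizes of the moves have these medians: 2.7 kcal/mol for a barrier, 0.3 kcal/mol for a gap; for eight of ten gaps the move is 0.8 kcal/mol or less; among the 284 pairs with a called gap at B3LYP-D3(BJ)/def2-SVP the order is the same at B3LYP-D3(BJ)/def2-TZVP for 254, the other way round for none and too close to call for 30; this pair is one of those counted.

For a further pair of this class, the gap at B3LYP-D3(BJ)/def2-SVP stands for the gap at B3LYP-D3(BJ)/def2-TZVP, give or take 0.8 kcal/mol in eight cases of ten; a barrier by itself moves by 2.7 kcal/mol in the median, at least twice as far as a gap (0.3 kcal/mol); what is counted is what the change of level does to a pair's gap, not the error of either level.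

For this pair the gap's move is 0.2 kcal/mol: within the 0.8 kcal/mol that covers eight cases of ten; the formyl member has the lower barrier at B3LYP-D3(BJ)/def2-SVP and at B3LYP-D3(BJ)/def2-TZVP alike: the order holds.

How often such an estimate holds was counted on some computed cases of the class; for further cases it may hold less often.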